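We begin at the reactant end of the path, where every bond stands as drawn on the left of this scheme: `C[C:5](C)=[O+:8][O-:3].CCOC(=O)C1([SH:4])CC1>>CCOC(=O)C1([S:4][C:5](C)(C)[O:8][OH:3])CC1`. As drawn, from left to right, this step is an addition of the S-H bond of a single thiol molecule across a carbonyl oxide, computed in the gas phase.

Let us go through the left side atom by atom. In the carbonyl oxide, C5 carries two methyl groups and a double bond to O8; O8 bears the positive charge and is joined to O3, which bears the negative charge. The thiol carries a three-membered carbon ring, and one ring carbon also bears the ester group. That same ring carbon holds S4, and S4 holds H4.

Now the right side. C5 holds S4, O8 and the two methyl groups, O8 is joined to O3, and O3 holds the former H4. No formal charges remain. Reading across the arrow, we count two bonds that form and one that breaks: C5-S4 forms, O3-H4 forms, and S4-H4 breaks. C5-O8 drops to a single bond. H4 moves from S4 to O3, and S4 takes up a new neighbour in C5.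

What we want from the calculation is where on the path these changes happen and what they cost. First, a word on our conventions: here the level is B3LYP-D3(BJ)/def2-SVP in the gas phase, energies are told in electronic energy and a barrier is measured from the complex of the two partners, save where something else is named. Also, by bond order is meant the Wiberg bond order in the IAO basis.

Where on the path does the transition state lie? 17% of the stretch of the path in which the bonds change lies before the transition state. At that place our eyes go to H4, S4 and C5: once 17% of the stretch of the path in which the bonds change lies behind, the electronic energy at B3LYP-D3(BJ)/def2-SVP in the gas phase has come to 5.1 kcal/mol above the complex of the two partners; C5-S4 measures 2.75 Å (bond order 0.21), O3-H4 measures 1.44 Å (0.28), S4-H4 measures 1.50 Å (0.68).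

How high is the climb to this point? The calculation gives a barrier of 5.1 kcal/mol at B3LYP-D3(BJ)/def2-SVP in the gas phase, in electronic energy, above the complex of the two partners. Right beside it stands a barrier of 7.6 kcal/mol at ωB97M-V/def2-TZVP//B3LYP-D3(BJ)/def2-SVP in the gas phase, in electronic energy, above the complex of the two partners.

How far have the bond changes come at the transition state? Judged by how far the bond changes have come at the transition state, 23% on average (under 40% early, over 60% late), the transition state is early; the per cent of the stretch says where it lies on the way, which is another measure.

Do O3-H4 and S4-H4 change together, or one after the other? Along the path O3-H4 and S4-H4 change together. At the transition state, O3-H4 and S4-H4 are about equally far along. The path runs in one stage.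

Where does each of our three bonds reach the midpoint of its change? O3-H4 is half changed at 23% of the stretch of the path in which the bonds change, S4-H4 is half changed at 24% of that stretch, and C5-S4 is half changed at 32% of that stretch.

Next we look again at S4, C5 and O3: once 96% of the stretch of the path in which the bonds change lies behind, the electronic energy at B3LYP-D3(BJ)/def2-SVP in the gas phase has come to 21.5 kcal/mol below the complex of the two partners; C5-S4 measures 2.01 Å (bond order 0.85), O3-H4 measures 0.99 Å (0.78), S4-H4 measures 2.19 Å (0.11). The path goes on beyond the point at 96% of that stretch: the energy there is still 4.8 kcal/mol above the minimum at the product end of the path. The step as a whole comes with a -26.3 kcal/mol reaction energy at B3LYP-D3(BJ)/def2-SVP in the gas phase, in electronic energy, between the minima at the two ends of the path.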